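A: The forecaster could see the drawn structures, the bonds that change, the level of theory and the medium. It could see none of the calculation's numbers. The reaction it had in front of it is `C[C:5]1=[C:3](Oc2ccccc2)[CH2:9][S:4](=O)(=O)[CH2:6]1>>C[C:5]([C:3](Oc1ccccc1)=[CH2:9])=[CH2:6].O=[S:4]=O`.

B: What can anyone read off that drawing?

A: The ring has five members: S4, C9, C3, C5 and C6. The ring double bond lies between C5 and C3. A methyl group stands on C5 and a phenoxy group on C3. The two bonds to sulfur, C9-S4 and C6-S4, both break. C9-C3 and C5-C6 each rise to a double bond, and C3-C5 drops to a single bond. The organic product is the diene `C=C(C)C(=C)Oc1ccccc1`, and the second product is sulfur dioxide, `O=S=O`.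

B: What did the forecaster make of the barrier?

A: The forecaster reasoned that the methyl and phenoxy groups would donate electron density into the emerging diene. It expected this donation to stabilize the transition state. The barrier should then come out below that of the unsubstituted ring.

B: And the two bonds to sulfur?

A: The forecaster judged the phenoxy group to be the stronger donor of the two. It mistakenly reasoned that the oxygen lone pair should stabilize an electron deficiency developing at C3 as C9-S4 stretches, but any deficiency from that stretch would fall on C9 and C5, the ends of the allyl unit, not on its middle carbon C3. On that mistaken premise, C9-S4 would be the more broken bond at the transition state, and C6-S4 would stay the shorter of the pair.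

B: Where on the path did it expect the transition state?

A: The forecaster expected both carbon-sulfur bonds to be stretched beyond their normal length but short of breaking. It also reasoned that the step would be electronically uphill, and that this would put the transition state near the middle of the path.

B: Now the calculation. How high is the barrier?

A: For the energies, unless something else is named, an energy here is an electronic energy at B3LYP-D3(BJ)/def2-TZVP on geometries from B3LYP-D3(BJ)/def2-SVP in the gas phase, and a barrier is counted from the minimum at the reactant end of the path. The calculation arrives at a barrier of 24.9 kcal/mol in electronic energy above the minimum at the reactant end of the path at B3LYP-D3(BJ)/def2-TZVP//B3LYP-D3(BJ)/def2-SVP in the gas phase. The blind forecast of 29.0 kcal/mol for the barrier in electronic energy above the minimum at the reactant end of the path at B3LYP-D3(BJ)/def2-TZVP//B3LYP-D3(BJ)/def2-SVP in the gas phase was 4.1 kcal/mol too high.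

B: And the step as a whole, from the ring to the two products?

A: For that the computed value is a 6.9 kcal/mol reaction energy in electronic energy between the minima at the two ends of the path at B3LYP-D3(BJ)/def2-TZVP//B3LYP-D3(BJ)/def2-SVP in the gas phase.

B: Take the bonds to sulfur one at a time. What happens to C9-S4?

A: The path runs from a C9-S4 distance of 1.83 Å at the reactant end of the path to a C9-S4 distance of 2.08 Å at the transition state. The forecast of 2.48 Å for C9-S4 was 0.40 Å too long.

B: And its partner, C6-S4?

A: This bond shows a C6-S4 distance of 1.84 Å at the reactant end of the path, then a C6-S4 distance of 2.41 Å at the transition state. The forecast of 2.32 Å for C6-S4 was 0.09 Å too short, which counts as a hit. Side by side, C9-S4 at the transition state, 2.08 Å, is shorter than C6-S4, 2.41 Å. The forecast that C9-S4 would be the more broken bond and C6-S4 the shorter does not hold.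

B: What does the motion across the saddle look like?

A: The transition state carries a single imaginary frequency of 282i cm-1. C6-S4 makes up 65% of the stretching of the two breaking bonds in the imaginary mode, and C9-S4 makes up 35% of the stretching of the two breaking bonds in the imaginary mode.

B: Can we look at the atoms themselves?

A: For this and for the bonds, bond orders are Wiberg bond orders in the IAO basis and charges are IAO charges, at B3LYP-D3(BJ)/def2-SVP. The sulfur atom shows a charge of 1.92 e on S4 at the reactant end of the path, then a charge of 1.54 e on S4 at the transition state. One carbon attached to sulfur shows a charge of -0.46 e on C9 at the reactant end of the path, then a charge of -0.41 e on C9 at the transition state. The other shows a charge of -0.44 e on C6 at the reactant end of the path, then a charge of -0.30 e on C6 at the transition state.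

B: How far have the bonds come at the transition state?

A: The two bonds to sulfur stand at a C9-S4 bond order of 0.51 and a C6-S4 bond order of 0.31. The carbon framework shows a C9-C3 bond order of 1.21, a C5-C6 bond order of 1.39 and a C3-C5 bond order of 1.40. C9-S4 has covered 36% of the way to its product bond order, and C6-S4 has covered 59% of the way to its product bond order. C6-S4 is further along than C9-S4 at the transition state. The two breaking bonds have made 47% of their change in bond order on average at the transition state, and along the path the bonds change in one stage. The blind forecast that the transition state would be central holds: this is a central transition state. B3LYP-D3(BJ)/def2-TZVP puts this step's barrier too low: on the same geometries ωB97M-V/def2-TZVP gives 33.9 kcal/mol. For steps of this kind ωB97M-V/def2-TZVP puts the reaction energy about 6 kcal/mol higher than B3LYP-D3(BJ)/def2-TZVP does, which would make it about +13 kcal/mol for this step.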